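The exam question: in the step below, which bonds change, where on the path does the transition state lie, and how high is the barrier?

The step as drawn, with labels on the reacting atoms, is `COc1cccc(/[N:1]=[CH:5]/[O:2][c:7]2ccccc2)c1>>COc1cccc([N:1]([CH:5]=[O:2])[c:7]2ccccc2)c1`.

Start at the reactant end of the path, with the structure on the left. C5 carries one hydrogen, and it is joined to N1 by a double bond and to O2 by a single bond. O2 has a second single bond, to C7, and C7 is a ring carbon of the unsubstituted phenyl ring. N1 has a second bond too, to the six-membered ring with the methoxy group, and that ring stays on N1 in the structure on the right. In that structure N1 carries three single bonds, to C5, to C7 and to the methoxy-bearing ring, and O2 is bonded to C5 alone, by a double bond. So the phenyl ring moves from O2 to N1, and C5 keeps its hydrogen.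

The step drawn here, read from left to right, is a Chapman rearrangement.

Read off the two sides, C7-N1 forms and C7-O2 breaks. In the same step, O2-C5 rises to a double bond and C5-N1 drops to a single bond. The methoxy group and the rest of both rings are drawn alike on the two sides.

Two conventions come in here. Energies are given in electronic energy at B3LYP-D3(BJ)/def2-SVP in the gas phase, unless something else is named, and a barrier is counted from the minimum at the reactant end of the path. By bond order is meant the Wiberg bond order in the IAO basis.

Now the path, from the reactant end to the product end. Where does the transition state lie? The transition state comes at 44% of the stretch of the path in which the bonds change. Judged by how far the bond changes have come, the transition state is central. Along the path the bonds change in one stage.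

How high does that transition state stand? The calculation gives a barrier of 43.9 kcal/mol in electronic energy above the minimum at the reactant end of the path at B3LYP-D3(BJ)/def2-SVP in the gas phase. Beside it stands a barrier of 45.1 kcal/mol in electronic energy above the minimum at the reactant end of the path at ωB97M-V/def2-TZVP//B3LYP-D3(BJ)/def2-SVP in the gas phase.

What do the two bonds at C7 look like at the transition state? At 44% of the stretch of the path in which the bonds change the electronic energy at B3LYP-D3(BJ)/def2-SVP in the gas phase is 43.9 kcal/mol above the minimum at the reactant end of the path, with C7-N1 at 1.90 Å (bond order 0.47), C7-O2 at 1.78 Å (0.52).

The next atoms to look at are N1 and O2, at the two ends of the bonds to C7. At 51% of that stretch the energy is 42.6 kcal/mol, with C7-N1 at 1.85 Å (bond order 0.58), C7-O2 at 1.86 Å (0.40).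

C7 stays the centre of attention, with C7-N1 and C7-O2 as the bonds to read. At 96% of that stretch the energy is 4.1 kcal/mol, with C7-N1 at 1.52 Å (bond order 0.93), C7-O2 at 2.30 Å (0.03).

The point at 96% of that stretch is not the path's end: its energy stands 22.3 kcal/mol above the minimum at the product end of the path. The whole step has a reaction energy in electronic energy between the minima at the two ends of the path at B3LYP-D3(BJ)/def2-SVP in the gas phase that comes to -18.2 kcal/mol.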